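Here is the reaction for today: `C1CC1[NH2+:6][BH3-:3].C/[CH:2]=[N:5]/C>>C1CC1[NH:6][BH2:3].C[CH2:2][NH:5]C`. Two bonds have to be made, H6-N5 and H3-C2, and two have to be broken, H6-N6 and B3-H3. As drawn, from left to right, this step is a transfer of two hydrogens from an amine borane to an imine.

Now read the left-hand side and see where each hydrogen starts. H6 sits on N6 of `[BH3-:3][NH2+:6]C1CC1`, H3 sits on B3 of the same molecule, and N6 and B3 are joined to each other. In the imine `C/[CH:2]=[N:5]/C`, C2 and N5 are joined by a double bond, and each of them carries a methyl group. Follow the labels across the arrow: H6 arrives on N5, H3 arrives on C2, and C2-N5 drops to a single bond. So H6 goes from nitrogen to nitrogen, and H3 goes from boron to carbon. On the right you then have `[BH2:3][NH:6]C1CC1` and `CCNC`. The three-membered carbon ring is attached to N6 on both sides of the arrow.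

What stays open is how the path runs, how high it climbs and where along it the transition state lies. Two conventions for what comes. Barriers are counted from the complex of the two partners; unless something else is named they are given in electronic energy, in the gas phase, at B3LYP-D3(BJ)/def2-SVP. Bond orders are Wiberg bond orders in the IAO basis.

Now walk the path from the reactant end, with the lengths and bond orders of the four changing bonds in view. Keep your eye on H6 and H3. 27% into the stretch of the path in which the bonds change, the electronic energy at B3LYP-D3(BJ)/def2-SVP in the gas phase stands at 16.7 kcal/mol above the complex of the two partners; H6-N5 is 1.53 Å long (bond order 0.22), H3-C2 is 1.79 Å long (0.13), H6-N6 is 1.09 Å long (0.67), B3-H3 is 1.24 Å long (0.82).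

Where does the transition state lie? The transition state lies at 40% of the stretch of the path in which the bonds change. How high is the climb? The calculation gives a barrier in electronic energy above the complex of the two partners at B3LYP-D3(BJ)/def2-SVP in the gas phase that comes to 20.7 kcal/mol. Right beside it stands a barrier in electronic energy above the complex of the two partners at ωB97M-V/def2-TZVP//B3LYP-D3(BJ)/def2-SVP in the gas phase that comes to 24.7 kcal/mol.

How far have the four bonds come at that point? The four forming and breaking bonds have made 37% of their change in bond order at the transition state, on average: by that measure (under 40% early, over 60% late) it is early; where it lies on the way, in per cent of the stretch, is another measure. Now H6: H6-N6 and H6-N5 are about equally far along at the transition state. Now H3: at the transition state, B3-H3 and H3-C2 are about equally far along. Along the path the bonds change in one stage.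

Now move on and look at B3-H3 and H3-C2 again. 51% into the stretch of the path in which the bonds change, the electronic energy at B3LYP-D3(BJ)/def2-SVP in the gas phase stands at 15.7 kcal/mol above the complex of the two partners; H6-N5 is 1.09 Å long (bond order 0.68), H3-C2 is 1.45 Å long (0.47), H6-N6 is 1.52 Å long (0.22), B3-H3 is 1.44 Å long (0.46). At 51% of that stretch the path is not yet at its end: the energy there lies 33.3 kcal/mol above the minimum at the product end of the path. Overall the step has a -17.6 kcal/mol reaction energy in electronic energy between the minima at the two ends of the path at B3LYP-D3(BJ)/def2-SVP in the gas phase.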